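`COC(=O)[N-:3]/[N+:1](C)=[N:6]/C.COC[C:4]#[CH:2]>>COC[C:4]1=[CH:2][N:3](C(=O)OC)[N:1](C)[N:6]1C`

`COC(=O)[N-:3]/[N+:1](C)=[N:6]/C.c1cc([C:4]#[CH:2])co1>>COC(=O)[N:3]1[N:1](C)[N:6](C)[C:4](c2ccoc2)=[CH:2]1`

The two reactions shown share their class: either one, taken from left to right as drawn, is a 1,3-dipolar cycloaddition of an azimine to an alkyne.

Both reactions start from one and the same azimine, a chain of three nitrogen atoms. The central atom, N1, bears a methyl group and a formal positive charge. N3, at one end, bears a methoxycarbonyl group and a formal negative charge. N6, at the other end, bears a methyl group and is doubly bonded to N1. The second molecule on the left-hand side is in both cases a terminal alkyne, with the triple bond C4-C2 and a hydrogen on C2. The right-hand side of each reaction holds one neutral molecule with a five-membered ring made up of N1, N3, C2, C4 and N6. Two bonds are new there: N6-C4 and N3-C2. N6-N1 drops to a single bond, and C4-C2 is a double bond in the ring. The formal charges on N1 and N3 are gone. The one group that is changed is the group on C4: the methoxymethyl member has a methoxymethyl group, joined through its methylene carbon, and the 3-furyl member has a 3-furyl group, joined through a ring carbon. On the left-hand side this group sits on the alkyne carbon C4, and on the right-hand side on the ring carbon C4, directly on an atom whose bonds change.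

Only the level changes; the reaction energies stay electronic and in the gas phase; structures are not part of the comparison: reactants and products are those optimised at B3LYP-D3(BJ)/def2-SVP for both levels; reaction energies are ranked with their signs, the more negative being the lower, and not ranked at 1.0 kcal/mol or less apart; for both members the reaction energy is taken between the separate, relaxed molecules of the two sides, right-hand side less left-hand side.

For the reaction energy at B3LYP/def2-SVP the calculation returns -58.7 kcal/mol for the methoxymethyl member and -57.6 kcal/mol for the 3-furyl member: the methoxymethyl member is lower in reaction energy by 1.1 kcal/mol.

The methoxymethyl member's reaction energy at B3LYP-D3(BJ)/def2-SVP amounts to -67.0 kcal/mol, the 3-furyl member's to -66.0 kcal/mol: a difference of 1.0 kcal/mol, too close to call.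

The difference, the 3-furyl member's reaction energy less the methoxymethyl member's, is what a formal exchange would cost or give: the 3-furyl member's reaction forwards together with the methoxymethyl member's backwards.

The step from B3LYP/def2-SVP to B3LYP-D3(BJ)/def2-SVP changes the reaction energy of the methoxymethyl member by -8.3 kcal/mol and that of the 3-furyl member by -8.4 kcal/mol; the difference was +1.1 kcal/mol and becomes +1.0 kcal/mol: a change of 0.1 kcal/mol.

For this class the count runs over 590 pairs, which draw on 390 reactions: a reaction energy shifts by 8.0 kcal/mol in the median, a difference by 0.5 kcal/mol (sizes only); eight in ten differences change by 0.9 kcal/mol at most; a lower member can be named at B3LYP/def2-SVP in 477 pairs: at B3LYP-D3(BJ)/def2-SVP the same member is lower in 439, the other in none, and the call is too close in 38; the pairs counted for the class include this pair.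

For one more pair from the class, no correction is applied: the difference at B3LYP/def2-SVP is taken over at B3LYP-D3(BJ)/def2-SVP, and eight times out of ten that misses by 0.9 kcal/mol or less; in 439 of the 477 ranked pairs the lower member stays the same; single reaction energies are shifted at least twice as much, 8.0 kcal/mol against 0.5 kcal/mol in the median; the 0.9 kcal/mol reflects how the differences scatter, not how accurate either level is.

This pair's own difference changes by 0.1 kcal/mol between the two settings, within the rule's 0.9 kcal/mol; the methoxymethyl member lies lower at B3LYP/def2-SVP, while at B3LYP-D3(BJ)/def2-SVP no lower member can be named.

How often such an estimate holds was counted on some computed cases of the class; for further cases it may hold less often.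

On the same geometries the more reliable ωB97M-V/def2-TZVP gives reaction energies of -64.3 kcal/mol for the methoxymethyl member and -64.5 kcal/mol for the 3-furyl member.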